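On seeing the structures, the forecaster thought of a single act of ring closure between a three-atom unit and an alkene. The drawn molecules allow that reading. Partner A is `[CH2-:8]/[N+:7](C)=[CH:5]\C#N`, which bears C5, N7 and C8, and partner B is `[CH2:9]=[CH:4]C(F)(F)F`, which bears C4 and C9. In partner A the nitrogen N7 carries a methyl group and a formal positive charge, C8 is a methylene end drawn with a formal negative charge, and C5 bears the cyano group. In partner B the carbon C4 bears the trifluoromethyl group and C9 is the methylene end of the double bond. The product `C[N:7]1[CH2:8][C@@H:4](C(F)(F)F)[CH2:9][C@@H:5]1C#N` is a five-membered ring of one nitrogen and four carbons. To reach it, C5-C9 forms and C8-C4 forms, and C9-C4 and N7-C5 each drop to a single bond.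

The forecaster reasoned that the cyano group should spread out the charge of the three-atom unit and stabilise it, and that this should add to the barrier. It reasoned that bringing two molecules into one should cost entropy, which would add to the free energy of activation as well. The forecaster judged C9 to be the open and electrophilic end of the alkene, so it expected C5-C9 to be the shorter of the two forming bonds at the saddle point. The forecaster expected C8-C4 to be the longer one, because C4 carries the trifluoromethyl group. The forecaster assumed that additions of this kind release much energy, and it expected the saddle point to come early, with both new contacts still long.

The geometry comes before the energies. The endo saddle point located for this step has a single imaginary frequency of 289i cm-1, and the motion along that mode belongs to the two forming bonds: of the stretching of the two forming bonds in the imaginary mode, C5-C9 makes up 46%, and of the stretching of the two forming bonds in the imaginary mode, C8-C4 makes up 54%. The optimised structure has C5-C9 at 2.44 Å at the transition state. For this contact, the forecast of 2.22 Å for C5-C9 came out 0.22 Å too short. The other new contact appears as C8-C4 at 2.39 Å. The forecast of 2.36 Å for C8-C4 came out 0.03 Å too short, which counts as a hit. Once the ring is closed, the same two bonds stand as C5-C9 at 1.55 Å at the product end of the path and C8-C4 at 1.56 Å.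

How far the bonding itself has changed is a question of bond orders, and a convention is needed: by bond order is meant the Wiberg bond order in the IAO basis, by charge the IAO charge, at B3LYP-D3(BJ)/def2-SVP. The two new bonds appear as C5-C9 with a bond order of 0.27 at the transition state and C8-C4 with a bond order of 0.26. Among the bonds that give up order are C9-C4 with a bond order of 1.62 and C8-N7 with a bond order of 1.40. Measured against the whole change of each bond, on average the two forming bonds stand at 25% of their change in bond order. On the place of the saddle point along the path, the blind forecast that the transition state would be early holds: the saddle point is early. The calculation also follows the electrons that pass between the two molecules: partner A has given up 0.14 e of charge at the transition state.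

The energies remain, and they need their convention as well: unless something else is named, an energy here is a free energy (low modes after Grimme, 1 atm) at ωB97M-V/def2-TZVP on geometries from B3LYP-D3(BJ)/def2-SVP in the gas phase, and a barrier is counted from the separated molecules. The closed ring lies at a reaction energy in free energy (low modes after Grimme, 1 atm) between the separate, relaxed molecules of the two sides at ωB97M-V/def2-TZVP//B3LYP-D3(BJ)/def2-SVP in the gas phase that comes to -47.9 kcal/mol. Two other functionals applied to the same structures show how the height depends on the method, with a barrier in free energy (low modes after Grimme, 1 atm) above the separated molecules at M06-2X/def2-TZVP//B3LYP-D3(BJ)/def2-SVP in the gas phase that comes to 13.7 kcal/mol. The second of them yields a barrier in free energy (low modes after Grimme, 1 atm) above the separated molecules at ωB97X-D/def2-TZVP//B3LYP-D3(BJ)/def2-SVP in the gas phase that comes to 15.7 kcal/mol. The reference method arrives at a barrier in free energy (low modes after Grimme, 1 atm) above the separated molecules at ωB97M-V/def2-TZVP//B3LYP-D3(BJ)/def2-SVP in the gas phase that comes to 13.6 kcal/mol. Against that value, the blind forecast of 18.0 kcal/mol for the barrier in free energy (low modes after Grimme, 1 atm) above the separated molecules at ωB97M-V/def2-TZVP//B3LYP-D3(BJ)/def2-SVP in the gas phase came out 4.4 kcal/mol too high.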